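`N#Cc1ccc([N:2]=[N+:1]=[N-:8])cc1.C/[CH:6]=[CH:5]/C=O>>C[C@@H:6]1[N:2](c2ccc(C#N)cc2)[N:1]=[N:8][C@H:5]1C=O`

`C[Si](C)(C)[N:2]=[N+:1]=[N-:8].C/[CH:6]=[CH:5]/C=O>>C[Si](C)(C)[N:2]1[N:1]=[N:8][C@H:5](C=O)[C@H:6]1C`

As drawn, from left to right, either reaction is a 1,3-dipolar cycloaddition of an azide to an alkene.

Same in the 4-cyanophenyl member and the trimethylsilyl member: the alkene partner, drawn trans, with a methyl group on C6 and an aldehyde group on C5. The azide chain is also shared, running N2, N1, N8, with a positive formal charge on the central N1 and a negative one on the terminal N8. Two bonds form in each reaction: N2-C6 and N8-C5. N2 therefore joins the carbon bearing the methyl group, and N8 joins the carbon bearing the aldehyde group. No bond breaks as drawn. C6-C5 drops to a single bond, and N2-N1 drops to a single bond. N1-N8 is drawn double in the azide and double in the product. The aldehyde group takes no new bond.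

The one changed group sits on N2, directly on an atom that gains a bond. In the 4-cyanophenyl member, N2 is bonded to one carbon of a benzene ring, and a cyano group stands on the ring carbon para to it. In the trimethylsilyl member, N2 is bonded to a silicon atom carrying three methyl groups. Each product is a neutral five-membered ring of N2, N1, N8, C5 and C6, with the methyl group on C6, the aldehyde group on C5 and the member's own group on N2.

The energies in both media rest on the geometries optimised in the gas phase; a barrier means, for both members, the height above the separated molecules; the barriers are given in electronic energy, all of them at B3LYP-D3(BJ)/def2-SVP; at 1.0 kcal/mol or less a gap counts as too close to call.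

For the 4-cyanophenyl member the barrier in the gas phase is 12.0 kcal/mol, for the trimethylsilyl member it is 12.7 kcal/mol; with 0.7 kcal/mol between the two, the barriers are too close to call.

In a conductor-like polarizable continuum model of acetonitrile the barrier is 13.3 kcal/mol for the 4-cyanophenyl member and 15.2 kcal/mol for the trimethylsilyl member; between the two lies a gap of 1.9 kcal/mol, the 4-cyanophenyl member being the lower.

The barriers move by +1.3 kcal/mol for the 4-cyanophenyl member and by +2.5 kcal/mol for the trimethylsilyl member between the gas phase and the conductor-like model of acetonitrile; the trimethylsilyl member's barrier less the 4-cyanophenyl member's makes a gap of +0.7 kcal/mol before the change and of +1.9 kcal/mol after, a move of 1.2 kcal/mol.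

Among 490 counted pairs that 505 reactions of the class form, 1.4 kcal/mol is the median size of a barrier's move and 0.5 kcal/mol that of a gap's; eight of ten gaps move by 1.1 kcal/mol or less; among the 278 pairs with a called gap in the gas phase the order is the same in the conductor-like model of acetonitrile for 228, the other way round for none and too close to call for 50; the count takes in this pair too.

Where a further pair of the class comes in, the gap in the conductor-like model of acetonitrile is usually found within 1.1 kcal/mol of the gap in the gas phase; against a gap's 0.5 kcal/mol, a barrier's own median move is 1.4 kcal/mol: twice as much or more; what is counted is what the change of medium does to a pair's gap, not the error of the continuum model.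

This pair's gap moves by 1.2 kcal/mol, beyond the allowance of 1.1 kcal/mol; the order of the two is too close to call in the gas phase and called in the conductor-like model of acetonitrile, with the 4-cyanophenyl member the lower.

How often such an estimate holds was counted on some computed cases of the class; for further cases it may hold less often.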